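The bonds that change carry their labels in `[OH+]=C([C:7](C(F)(F)F)=[CH2:2])/[CH:6]=[CH:9]/F>>OC1=[CH:6][C@H:9](F)[CH2:2][C+:7]1C(F)(F)F`: C2-C9 forms, C2-C7 drops to a single bond, and C6-C9 drops to a single bond. As drawn, from left to right, this step is a Nazarov cyclisation.

The reactant `[CH2:2]=[C:7](C(=[OH+])/[CH:6]=[CH:9]/F)C(F)(F)F` is a cation. Its central carbon is doubly bonded to an oxygen that bears one hydrogen and the formal positive charge, and that carbon carries two alkenyl arms. One arm consists of C7 and C2. C7 is joined directly to the central carbon and bears a trifluoromethyl group, while C2 is a bare methylene end. The other arm consists of C6 and C9. C6 is also joined directly to the central carbon and bears one hydrogen, while C9 bears one hydrogen and one fluorine, with the fluorine and the central carbon drawn trans across the double bond between these two atoms. The atoms that have to meet are the two arm ends, C2 and C9. As drawn, no bond breaks in this step, and no atom enters or leaves, so the two sides have the same formula and the same positive charge.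

The product `OC1=[CH:6][C@H:9](F)[CH2:2][C+:7]1C(F)(F)F` holds a new ring of five carbons: the central carbon, C6, C9, C2 and C7. The oxygen is now a neutral hydroxyl group on the central carbon, and that carbon has a double bond to C6. C9 is a drawn stereocentre that keeps its hydrogen and fluorine, C2 is a ring methylene, and C7 bears the trifluoromethyl group and the formal positive charge.

Electronic energies in the gas phase, barriers from the reactant at its lowest located minimum; both levels on geometries from B3LYP-D3(BJ)/def2-SVP. -2.7 kcal/mol: by so much this step's barrier moves from B3LYP-D3(BJ)/def2-SVP, 27.0 kcal/mol, to ωB97M-V/def2-TZVP, 24.3 kcal/mol. For that change the class's median is -1.2 kcal/mol over 130 steps computed alike; eight of ten lie between -3.5 kcal/mol and +0.6 kcal/mol; this step lies inside that span. In eight of ten or more of these steps the class's median, added to the barrier at B3LYP-D3(BJ)/def2-SVP, gave the barrier at ωB97M-V/def2-TZVP to within 2.3 kcal/mol: on a next step of the class computed alike allow for that much. On this step itself 27.0 kcal/mol with the median added gives 25.8 kcal/mol, 1.5 kcal/mol from the 24.3 kcal/mol at ωB97M-V/def2-TZVP: within that allowance; taken as it is, the barrier at B3LYP-D3(BJ)/def2-SVP misses that at ωB97M-V/def2-TZVP by 2.7 kcal/mol; this step is one of the 130 steps counted.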